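`CCC(=O)[C:7](=[CH2:8])/[CH:5]=[CH:6]\[CH3:9]`

Question: which bonds change in the step below, what sits at its reacting atoms, and what barrier does the step have?

A propanoyl group sits on C7 and a methyl group, C9, sits on C6 in the reaction as drawn: `CCC(=O)[C:7](=[CH2:8])/[CH:5]=[CH:6]\[CH3:9]>>CCC(=O)/[C:7]([CH3:8])=[CH:5]/[CH:6]=[CH2:9]`. The step drawn here, read from left to right, is a [1,5]-sigmatropic hydrogen shift.

The reactant `[CH2:8]=[C:7](/[CH:5]=[CH:6]\[CH3:9])C(=O)CC` is a ketone with an ethyl group on one side of the carbonyl and a branched diene on the other. C7 has three carbon neighbours: the carbonyl carbon, the methylene carbon C8 through a double bond, and C5 through a single bond. C5 and C6 each bear one hydrogen and are joined by a double bond, with C7 and C9 drawn on the same side of it. C8 bears two hydrogens and C9 bears three, one of them H9. The reacting chain runs C8, C7, C5, C6, C9: five carbons and two double bonds, with the carbonyl group attached at C7 as its one substituent besides the methyl end.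

H9-C9 breaks and H9-C8 forms. C6-C5 and C7-C8 each drop to a single bond, while C9-C6 and C5-C7 each rise to a double bond. The carbon skeleton keeps all its connections.

The product `[CH2:9]=[CH:6]/[CH:5]=[C:7](\[CH3:8])C(=O)CC` has a methyl group at C8 on C7, a terminal methylene at C9, and a new double bond joining C7 to C5. C7 bears the carbonyl carbon and the methyl group, and C5 bears one hydrogen and the vinyl group, drawn on the same side as C8.

On geometries from B3LYP-D3(BJ)/def2-SVP throughout: electronic energies in the gas phase, with barriers from the reactant at its lowest located minimum. The barrier of this step: 31.3 kcal/mol at B3LYP-D3(BJ)/def2-SVP; 32.6 kcal/mol at B3LYP-D3(BJ)/def2-TZVP; the move, +1.3 kcal/mol. The class's own record, 502 steps computed alike: a median move of +1.4 kcal/mol, eight of ten from +0.7 kcal/mol to +1.9 kcal/mol: this step lies inside that span. What to allow for on a next step of this class computed alike: 0.7 kcal/mol around the barrier at B3LYP-D3(BJ)/def2-SVP with the class's median added, as in eight of ten or more of these steps. Tried on this step: 32.7 kcal/mol expected, 32.6 kcal/mol found at B3LYP-D3(BJ)/def2-TZVP: off by 0.1 kcal/mol, inside the allowance.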